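What could the forecaster see, and what could it not? It saw the structures, the two bonds that change and the question put to it. It saw no number of the calculation. What it had to work from was this drawing: `c1cc(ccc1OC)NC(=O)Nc1nc[n:7]c2c1sc(=S)n2CC.[CH3:3][Br:2]>>c1(nc[n+:7](c2n(CC)c(sc21)=S)[CH3:3])NC(Nc1ccc(cc1)OC)=O.[Br-:2]`. The N7-C3 bond forms and the C3-Br2 bond breaks. In the product N7 carries a positive formal charge and Br2 is bromide. The change drawn is a substitution of halide by the ring nitrogen of a pyridine-type ring.

What has to be known about this step? How high the barrier is, and how long the two changing bonds are at the transition state. The forecaster reasoned that two neutral partners must become a cation and an anion, with only the attraction inside the ion pair to pay for that separation. It reasoned that N7 should be a weaker nucleophile than a pyridine nitrogen because the second ring nitrogen and the fused ring draw electron density away. It thought the urea group and the wide conjugated system might offer partial compensation. The forecaster concluded that the barrier should exceed that of a simple pyridine with this halide. It expected C3-Br2 to be stretched beyond its normal length at the saddle point, and it expected N7-C3 to stand longer there than its final length.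

Each of these needs a number, and the energy comes before the geometry. The energies and structures rest on a neural network potential named OrbMol v2. Gas-phase electronic energy is meant, counted from the two partners' complex, except where stated.

How high, then, is the barrier? The computation shows a 41.1 kcal/mol barrier. The blind forecast of 26.0 kcal/mol for the barrier was 15.1 kcal/mol too low. The barrier belongs to a single starting conformer.

How far have the two bonds changed at the saddle point? Wiberg bond orders and charges come from GFN2-xTB. The structure carries an N7-C3 bond order of 0.42 at the transition state and a C3-Br2 bond order of 0.51.

Bond orders are one measure; distances are another. What is the yardstick for the bond to nitrogen? The calculation supplies N7-C3 at 1.49 Å at the product end of the path. The saddle point has N7-C3 measuring 1.88 Å in the transition structure. The forecast of 1.98 Å for N7-C3 came out 0.10 Å too long.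

And the bond to bromine, what is its yardstick? Here the computed structure shows C3-Br2 of length 1.94 Å at the path's reactant end. The saddle point shows C3-Br2 at 2.54 Å at the saddle. The guess of 2.48 Å for C3-Br2 lay 0.06 Å too short. The potential approximates ωB97M-V/def2-TZVPD.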